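`CO[C:3]([CH2:2][O:6][CH:1]=[CH2:5])=[CH2:4]`

Question: what does replacing the methoxy group on C3 by a chloro group do to this rearrangement and to its transition state?

The two reactants, `[CH2:5]=[CH:1][O:6][CH2:2][C:3](=[CH2:4])OC` and `[CH2:5]=[CH:1][O:6][CH2:2][C:3](=[CH2:4])Cl`, differ in the group on C3 and in nothing else. Written out with labels, the methoxy reaction is `CO[C:3]([CH2:2][O:6][CH:1]=[CH2:5])=[CH2:4]>>CO[C:3](=[CH2:2])[CH2:4][CH2:5][CH:1]=[O:6]`. In the drawn structures C5-C4 forms and O6-C2 breaks. C5-C1 drops to a single bond and C1-O6 rises to a double bond. C3-C4 drops to a single bond and C2-C3 rises to a double bond. The six reacting atoms form a ring at the transition state, a chair in both members. C3 is itself one of these six atoms. It holds no end of the forming or the breaking bond, but it is bonded to C2 on one side and to C4 on the other. The varied group thus stands next to both places where a bond is made or lost. How high is each barrier? How far has each of the two bonds come at the saddle point, and how evenly do they change? Where does the step end in energy?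

On the convention for the energies, barriers are counted from the reactant at its lowest located minimum; unless something else is named they are given in electronic energy, in the gas phase, at M06-2X/def2-TZVP//B3LYP-D3(BJ)/def2-SVP. At this level of theory, going from the methoxy member to the chloro member lowers the barrier by 4.4 kcal/mol, from 38.5 kcal/mol to 34.1 kcal/mol.

Now the transition states; bond orders are Wiberg bond orders in the IAO basis, at B3LYP-D3(BJ)/def2-SVP. C2 is bonded to C3, and O6-C2 is the bond to ask about at the outset. The calculation finds that the two members are about the same in the mean share of their change in bond order that the two forming and breaking bonds have made and the share of its change in bond order that O6-C2 has made, all at the transition state. Then comes C5-C4, whose end C4 is also bonded to C3. At this level C5-C4 has made 29% of its change in bond order at the transition state of the methoxy member, and C5-C4 has made 34% of its change in bond order at the transition state of the chloro member. Within the methoxy member the calculation finds that at the transition state of the methoxy member, C5-C4 is less advanced than O6-C2. As for the evenness of the bond changes, this level gives that the synchronicity at the transition state of the methoxy member, 0.71, is smaller than that at the transition state of the chloro member, 0.81. As for the place on the path, the calculation finds that the transition state is central in both members. For the end of the step, this level gives that the reaction energy in electronic energy between the separate, relaxed molecules of the two sides at M06-2X/def2-TZVP//B3LYP-D3(BJ)/def2-SVP in the gas phase for the methoxy member, -16.5 kcal/mol, and that for the chloro member, -16.1 kcal/mol, are about the same. At the level of the geometries themselves, the calculation gives that the barrier at B3LYP-D3(BJ)/def2-SVP for the chloro member, 28.9 kcal/mol, is lower than that for the methoxy member, 31.8 kcal/mol.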